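In both reactions the same ring comes apart. A five-membered ring of four nitrogen atoms and one carbon atom carries a methyl group on its carbon and an aryl group on one nitrogen, and it gives off molecular nitrogen. In the labels of the nitro member, `C[c:6]1[n:9][n:7][n:4](-c2ccccc2[N+](=O)[O-])[n:5]1>>C[C:6]#[N+:5][N-:4]c1ccccc1[N+](=O)[O-].[N:9]#[N:7]`, the methyl group stands on C6 and the aryl group on N4. The acetoxy member carries the same labels: `CC(=O)Oc1ccccc1-[n:4]1[n:7][n:9][c:6](C)[n:5]1>>CC(=O)Oc1ccccc1[N-:4][N+:5]#[C:6]C.[N:7]#[N:9]`. C6-N9 breaks and N4-N7 breaks, N7 and N9 leave as the nitrogen molecule, and C6, N5 and N4 remain as a chain on the aryl group, with C6-N5 drawn as a triple bond.

What differs is one group on the aryl ring. The nitro member has a nitro group and the acetoxy member an acetoxy group, each on the ring carbon next to the carbon that bears N4. That group stands on no atom that gains or loses a bond, and on no neighbour of one: two aryl carbons lie between it and N4. What does a change at that remove do to the barrier of the step? And what does it do at the transition state?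

For the energies below, barriers are counted from the reactant at its lowest located minimum; unless something else is named they are given in electronic energy, in the gas phase, at ωB97M-V/def2-TZVP//B3LYP-D3(BJ)/def2-SVP. The calculation finds that going from the nitro member to the acetoxy member raises the barrier in electronic energy above the reactant at its lowest located minimum at ωB97M-V/def2-TZVP//B3LYP-D3(BJ)/def2-SVP in the gas phase by 3.5 kcal/mol, from 42.1 kcal/mol to 45.6 kcal/mol.

The next place to look is the transition state of each member, and there bond orders are Wiberg bond orders in the IAO basis and charges are IAO charges, at B3LYP-D3(BJ)/def2-SVP. How far have C6-N9 and N4-N7 come in each member, and what charges sit on N4, N7 and N9? In the optimised structures, the two members are about the same in the mean share of their change in bond order that the two breaking bonds have made, the charge on N4, the charge on N7, the charge on N9 and the synchronicity, all at the transition state. On the position along the path, the transition state is late in both members.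

Where does each step end? Both members arrive at the chain on the aryl group and the nitrogen molecule. At the end of the step, the reaction energy in electronic energy between the separate, relaxed molecules of the two sides at ωB97M-V/def2-TZVP//B3LYP-D3(BJ)/def2-SVP in the gas phase for the nitro member, 15.5 kcal/mol, is lower than that for the acetoxy member, 20.7 kcal/mol. The method that optimised the geometries has its own barriers, and there the barrier in electronic energy above the reactant at its lowest located minimum at B3LYP-D3(BJ)/def2-SVP in the gas phase for the nitro member, 33.7 kcal/mol, is lower than that for the acetoxy member, 38.0 kcal/mol.

Now C6, the ring carbon that carries the methyl group. What charge does it hold in each member? At this atom, the charge on C6 at the transition state of the nitro member, 0.17 e, is more positive than that at the transition state of the acetoxy member, 0.12 e.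

Does the barrier go along with the charge on C6 in this pair?

In this pair the lower barrier in electronic energy above the reactant at its lowest located minimum at ωB97M-V/def2-TZVP//B3LYP-D3(BJ)/def2-SVP in the gas phase goes with the more positive charge on C6 at the transition state.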